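Start with the bonds that form and break in this step: `[RhH:1]<-1(<-[C-]#[O+])(<-[CH:4](C[C@@H](O)[C@H]2CC[C@@H]3[C@]2(C(C(C3)=O)=C)O)=[CH2:2]1)(<-[P](C)(c1ccccc1)C)<-[C-]#[O+]>>[Rh:1]([C@H:4](C[C@H]([C@@H]1[C@]2(O)C(C(C[C@@H]2CC1)=O)=C)O)[CH3:2])(<-[C-]#[O+])(<-[C-]#[O+])<-[P](C)(C)c1ccccc1`. By the drawing, C2-H1 forms, and Rh1-H1 and Rh1-C2 break. The step is an insertion of an alkene into a rhodium-hydrogen bond that gives the branched alkyl. What sits on the metal? The ligands of Rh1 at the start include dimethylphenylphosphine and two carbon monoxide ligands, along with H1 and the side-on alkene of C4 and C2. C4 carries a chain with a hydroxyl group, and that chain ends in a pair of fused five-membered rings. The alkene starts turned across the bond from Rh1 to H1 and must line up on the way. Both geometries and energies were computed with a neural network potential, OrbMol v2.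

The forecaster saw the structures, the kind of step and a remark on the starting form, and no number. It judged the start a crowded hydride with a full electron count, and it reasoned that trading the metal-hydrogen bond and side-on hold for a metal-carbon bond and a strong C2-H1 bond left the two sides close in energy. The lost electron count cost something, it thought, but relief of crowding and a possible contact from a carbon-hydrogen bond or the hydroxyl oxygen repaid it, for a slightly downhill step. It traced the barrier to two sources: the alkene had to turn in line with Rh1-H1 and lose back-donation, and C4 had to take hold of the metal with its bulky chain beside the phosphine and carbon monoxide ligands. Those carbon monoxide ligands left the metal poorer in electrons, it reasoned, which let the hydrogen move readily, yet the forced turn and branched geometry made this shift costlier than the usual easy case. It pictured a tight four-centre saddle with the hydrogen still largely on the metal, Rh1-H1 only modestly stretched and C2-H1 far from finished, a slightly early transfer.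

What came out? OrbMol v2 was fitted to ωB97M-V/def2-TZVPD, and a small network trained at this level on similar steps corrected its electronic energies. How far must the path climb? Gas-phase electronic energy is meant, counted from the starting form. The path reaches a saddle point 14.5 kcal/mol above the start. The path started from a single starting conformer. The guess for the barrier, 12.0 kcal/mol, ended up 2.5 kcal/mol too low. And the end of the path? Counted from the start, the final form is 4.8 kcal/mol lower, which leaves 19.3 kcal/mol for the reverse step. For the end minus the start the forecast stood at -3.0 kcal/mol, 1.8 kcal/mol too high.

What does the saddle point look like? At the saddle point C2-H1 is 1.62 Å, at the end 1.09 Å. The guess for C2-H1 at the saddle, 1.70 Å, turned out 0.08 Å too long. At the start Rh1-H1 is 1.56 Å, at the transition state 1.62 Å. For Rh1-H1 in the transition state the guess was 1.65 Å, 0.03 Å too long. Rh1-C2 is 2.26 Å at the saddle point, and Rh1-C4 is 2.17 Å at the saddle. At the transition state C4-C2 is 1.42 Å; it is 1.39 Å at the start and 1.53 Å at the end. The angle C4-Rh1-H1 is 79° at the saddle point, and at the saddle point the angle Rh1-H1-C2 comes to 88°. Keep two limits in mind. Forms with the ligands rearranged were not computed. Electronic energies include no zero-point energy, and a hydrogen moves in this step.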